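I need the bonds that change in `C[C@@H:2]1[CH:6]=[C:4](c2ccccc2)[O:9]1>>C/[CH:2]=[CH:6]/[C:4](c1ccccc1)=[O:9]`. O9-C2 breaks. O9-C4 rises to a double bond. C6-C2 rises to a double bond. C4-C6 drops to a single bond. The methyl group stays on C2, and the phenyl ring stays on C4. The ring on the left has four atoms: C2, C6, C4 and O9. On the right that ring is gone, and I see an open chain with the oxygen as a carbonyl oxygen on C4. The left side has a drawn stereocentre at C2. The right side has none, and its new double bond is drawn trans.

As drawn, from left to right, this step is a four-electron ring opening of a 2H-oxete.

Now I want energies. How high is the saddle point between these two structures? How far does the product lie from the reactant? I take the saddle point and the minima on both sides as optimised at B3LYP-D3(BJ)/def2-SVP. What follows is electronic energy at B3LYP-D3(BJ)/def2-SVP in the gas phase wherever nothing else is named, with each barrier counted from the reactant at its lowest located minimum. For this ring opening the calculation finds a barrier in electronic energy above the reactant at its lowest located minimum at B3LYP-D3(BJ)/def2-SVP in the gas phase that comes to 23.0 kcal/mol. Between the two ends of the step I get a reaction energy of -26.4 kcal/mol in electronic energy between the separate, relaxed molecules of the two sides at B3LYP-D3(BJ)/def2-SVP in the gas phase.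

Two questions stay open. What does each other level give on these geometries? Which way does each shift go, and by how much? I keep the geometries and take single points, one level at a time.

I start with the first single point. For the saddle point I now have a barrier in electronic energy above the reactant at its lowest located minimum at B3LYP/6-31G(d)//B3LYP-D3(BJ)/def2-SVP in the gas phase that comes to 23.0 kcal/mol. The two ends of the step give a reaction energy of -25.8 kcal/mol in electronic energy between the separate, relaxed molecules of the two sides at B3LYP/6-31G(d)//B3LYP-D3(BJ)/def2-SVP in the gas phase. Set against B3LYP-D3(BJ)/def2-SVP, B3LYP/6-31G(d)//B3LYP-D3(BJ)/def2-SVP moves the barrier, counted from the reactant at its lowest located minimum, by 0.0 kcal/mol, which counts as about the same, both in electronic energy in the gas phase.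

Next comes the second single point. For the saddle point it gives a barrier in electronic energy above the reactant at its lowest located minimum at ωB97X-D/def2-SVP//B3LYP-D3(BJ)/def2-SVP in the gas phase that comes to 27.3 kcal/mol. For the two ends I note a reaction energy of -23.1 kcal/mol in electronic energy between the separate, relaxed molecules of the two sides at ωB97X-D/def2-SVP//B3LYP-D3(BJ)/def2-SVP in the gas phase. Set against B3LYP-D3(BJ)/def2-SVP, ωB97X-D/def2-SVP//B3LYP-D3(BJ)/def2-SVP raises the barrier, counted from the reactant at its lowest located minimum, by 4.3 kcal/mol, both in electronic energy in the gas phase.

The third single point remains. Here the saddle point has a barrier in electronic energy above the reactant at its lowest located minimum at ωB97M-V/def2-TZVP//B3LYP-D3(BJ)/def2-SVP in the gas phase that comes to 25.5 kcal/mol. The ends of the step come with a reaction energy of -22.7 kcal/mol in electronic energy between the separate, relaxed molecules of the two sides at ωB97M-V/def2-TZVP//B3LYP-D3(BJ)/def2-SVP in the gas phase. Set against B3LYP-D3(BJ)/def2-SVP, ωB97M-V/def2-TZVP//B3LYP-D3(BJ)/def2-SVP raises the barrier, counted from the reactant at its lowest located minimum, by 2.5 kcal/mol, both in electronic energy in the gas phase.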